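Which bonds change in the step `CC(=O)[C:6]1=[CH:3][C@H:4](c2ccccc2)[N:7]=[N:8][CH2:5]1>>CC(=O)[C:6](/[CH:3]=[CH:4]/c1ccccc1)=[CH2:5].[N:7]#[N:8]`, and what margin does it give for a further step of its class?

C4 carries a phenyl group and one hydrogen, and it is a stereocentre as drawn. C5 is a methylene group in the ring. C6, bonded to C5, carries an acetyl group. C3, bonded to both C4 and C6, carries one hydrogen. The step drawn here, read from left to right, is a retro-Diels-Alder loss of dinitrogen from a 3,6-dihydropyridazine to a diene.

The reactant `CC(=O)[C:6]1=[CH:3][C@H:4](c2ccccc2)[N:7]=[N:8][CH2:5]1` is a six-membered ring of four carbon atoms and two nitrogen atoms, linked in the sequence C6, C3, C4, N7, N8, C5. The ring holds two double bonds, C3-C6 and N8-N7. The product side has two molecules. One is the diene `[CH2:5]=[C:6](/[CH:3]=[CH:4]/c1ccccc1)C(C)=O`, an open chain with C5 as its methylene end. The other is dinitrogen `[N:7]#[N:8]`, made up of N7 and N8 alone.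

Two bonds break: C4-N7 and C5-N8. Each of them joins a ring carbon to a ring nitrogen, and the ring opens at these two places. C4-C3 rises to a double bond. C6-C5 rises to a double bond. C3-C6 drops to a single bond. N8-N7 rises to a triple bond. No two atoms that were unbonded in the ring are bonded on the product side. The stereocentre at C4 is gone in the diene, where the phenyl group and C6 are drawn trans across C4-C3.

All energies are electronic energies in the gas phase; both levels are run on one set of geometries, from B3LYP-D3(BJ)/def2-SVP; by reaction energy is meant the difference between the separate, relaxed molecules of the two sides. From B3LYP-D3(BJ)/def2-SVP to B3LYP-D3(BJ)/def2-TZVP this step's reaction energy goes from -34.2 kcal/mol to -40.1 kcal/mol: a shift of -5.9 kcal/mol. Among the 345 steps counted for this class, shifts run from -6.6 kcal/mol to -5.5 kcal/mol in eight cases of ten, with a median of -6.1 kcal/mol; among those counted, this step lies inside that span. With a further step of this class in hand, its reaction energy at B3LYP-D3(BJ)/def2-SVP less 6.1 kcal/mol stands for the one at B3LYP-D3(BJ)/def2-TZVP, give or take 0.6 kcal/mol, that span's farthest reach from its median; it is the shift's spread that the margin measures: how near either level comes to the true value is another matter. Worked on this step, -34.2 kcal/mol less 6.1 kcal/mol makes -40.3 kcal/mol, where B3LYP-D3(BJ)/def2-TZVP gives -40.1 kcal/mol; the difference, 0.2 kcal/mol, is inside the margin.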